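Look at what sits on the reacting atoms in this drawing: `O=[C:5]1[C@@H:2]2[C@@H](c3cccs3)C[C@@H:9]([CH:6]=[CH:1]2)[O:8]1>>O=[C:5]=[O:8].c1csc([C@H]2C[CH:9]=[CH:6][CH:1]=[CH:2]2)c1`. As drawn, from left to right, this step is a retro-Diels-Alder loss of carbon dioxide from the bicyclic adduct of a 2-pyrone and an alkene. What do you find at C2? It is a bridgehead carbon with one hydrogen, bonded to the carbonyl carbon C5, to the alkene carbon C1 and to a carbon that carries a thiophene ring, attached through the ring carbon next to sulfur. And at C9? This second bridgehead also has one hydrogen, and it is bonded to the ester oxygen O8, to the alkene carbon C6 and to a methylene carbon, which links it to the thiophene-bearing carbon. C5 and O8 form the ester bridge, and C5 also carries the carbonyl oxygen. Which bonds change? C2-C5 breaks and C9-O8 breaks, which frees the ester bridge as carbon dioxide, and O8-C5 rises to a double bond. The other product is a six-membered carbon ring: C2-C1 rises to a double bond, C6-C9 rises to a double bond, and C1-C6 drops to a single bond. In the steps of this class one molecule passes through the saddle point; either barrier is a height above the reactant at its lowest located minimum; energies, harmonic frequencies and geometries are from B3LYP-D3(BJ)/def2-SVP, gas phase. At absolute zero the vibrations still hold energy, the zero-point energy; its change up to the saddle point corrects the electronic barrier. The correction of -2.6 kcal/mol carries this step's electronic barrier, 31.8 kcal/mol, to the barrier with zero-point energy, 29.2 kcal/mol. In the 413 steps counted for this class the median correction is -2.6 kcal/mol, four in five from -2.7 kcal/mol to -2.4 kcal/mol; this step's correction lies inside that range. A margin of 0.2 kcal/mol around the electronic barrier less 2.6 kcal/mol took in at least four in five of these steps: keep it for a further step. For this step the median correction gives 29.2 kcal/mol, the computed barrier 29.2 kcal/mol: a gap of 0.0 kcal/mol, inside the margin.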